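Which bonds have to be made and broken, and between which labelled atoms, in the step `C[c:7]1[n:2][cH:6][cH:5][n:1][n:10]1.COC(=O)O[CH:11]=[CH2:3]>>COC(=O)O[C@@H:11]1[C@H:5]2[CH:6]=[N:2][C@:7](C)([N:10]=[N:1]2)[CH2:3]1`? The step drawn here, read from left to right, is a Diels-Alder reaction of an azine with an alkene or allene. The two new bonds are C7-C3 and C5-C11, and each joins a ring carbon of the azine to a carbon of the alkene. The azine, `C[c:7]1[n:2][cH:6][cH:5][n:1][n:10]1`, is a six-membered ring of three nitrogen atoms, N1, N10 and N2, and three carbon atoms, C5, C6 and C7. The alkene, `[CH2:3]=[CH:11]OC(=O)OC`, has its double bond between C3 and C11. On the left, C7 carries the methyl group and C5 a hydrogen, while C11 carries a hydrogen and the oxygen of the methyl carbonate group, and C3 is a methylene end. The carbonate-bearing C11 bonds to C5, and the methylene end C3 bonds to the methyl-bearing C7. The two molecules end as one bicyclic product, `COC(=O)O[C@H:11]1[CH2:3][C@:7]2(C)[N:2]=[CH:6][C@H:5]1[N:1]=[N:10]2`, with all their atoms kept. C3-C11 drops to a single bond. Within the azine ring, C7-N10, N1-C5, C7-N2 and C6-C5 each drops to a single bond. N10-N1 rises to a double bond, and N2-C6 rises to a double bond. In the product, C7 and C5 are bridgeheads linked by three bridges of two atoms each: N10 and N1, N2 and C6, C3 and C11. The product is drawn with defined stereocentres at C11, C5 and C7. A single level serves throughout, B3LYP-D3(BJ)/def2-SVP in the gas phase, for geometries and harmonic frequencies too; the class is one in which two molecules become one; both reaction energies are taken between the separate, relaxed molecules of the two sides, the reactant side's energy being taken off the product side's. The electronic reaction energy of this step, -14.3 kcal/mol, becomes -10.1 kcal/mol with zero-point energy: the correction amounts to +4.2 kcal/mol. Zero-point energy is what vibrations hold even at absolute zero; two molecules end as one, so free motion has turned into further vibrations, and the product side holds more zero-point energy. Class aside, over 22,029 computed steps in which two molecules become one, none larger than 28 non-hydrogen atoms, around a median of +4.5 kcal/mol, four in five of the corrections lie from +3.4 kcal/mol to +5.6 kcal/mol; where no class is known, add 4.5 kcal/mol to the electronic reaction energy and keep a margin of 1.1 kcal/mol. That count is mostly of cycloadditions, though, and a whole class of any kind can lie outside its margin. Within the class, over 586 counted steps, the correction has its median at +4.1 kcal/mol; +3.6 kcal/mol to +4.6 kcal/mol holds four of five; this step lies inside that range. To estimate the reaction energy with zero-point energy of a further step of this class, add 4.1 kcal/mol to its electronic reaction energy and allow 0.5 kcal/mol, as far as that range reaches from the median; the two margins come from how far the corrections scatter; the error of the level itself is in neither. For this step the count of molecules alone leads to -9.8 kcal/mol, the calculation to -10.1 kcal/mol: a gap of 0.3 kcal/mol, inside the count's margin of 1.1 kcal/mol. Worked with the class's median, -14.3 kcal/mol plus 4.1 kcal/mol comes to -10.2 kcal/mol, 0.1 kcal/mol from the computed -10.1 kcal/mol, inside the class's margin of 0.5 kcal/mol; here the class's rule comes nearer.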